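Start with what sits at the reacting atoms in `C/[N:4]=[CH:8]/[O:1][C:3](=O)c1cccc(C(F)(F)F)c1`. N4 carries a methyl group and is double-bonded to C8, a carbon with one hydrogen whose remaining partner is O1. O1 links C8 to C3. C3 is an acyl carbon: it holds a carbonyl oxygen and a benzene ring, and that ring has a trifluoromethyl group meta to C3. The reacting atoms make an open chain, N4-C8-O1-C3, with C8 flanked by N4 and O1. The product side is `C[N:4]([CH:8]=[O:1])[C:3](=O)c1cccc(C(F)(F)F)c1`.

The step drawn here, read from left to right, is a Mumm rearrangement.

Both sides have the same atoms, so the two molecules are isomers. The reactant has one carbonyl group, at C3, next to a carbon-nitrogen double bond. The product has two carbonyl groups and no carbon-nitrogen double bond.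

New on the product side is N4-C3, and O1-C3 is gone: C3 passes from O1 to N4. C8-O1 rises to a double bond, and C8-N4 drops to a single bond. On the right, N4 has three single bonds as drawn, to the methyl carbon, to C8 and to C3. O1 has C8 as its one partner. C8 is now a formyl carbon, with its hydrogen, O1 and N4 around it. C3 is the carbon of a substituted benzoyl group on N4. With these two acyl groups on one nitrogen, the product is an imide.

The geometries come from B3LYP-D3(BJ)/def2-SVP and stay the same at both levels; by reaction energy is meant the difference between the reactant and the product, each at its lowest located minimum; electronic energies in the gas phase are used throughout. At B3LYP/def2-SVP this step's reaction energy is -15.5 kcal/mol; at B3LYP-D3(BJ)/def2-SVP it is -18.2 kcal/mol: the reaction energy shifts by -2.7 kcal/mol. Among the 147 steps counted for this class, the shift has its median at -2.5 kcal/mol; -3.3 kcal/mol to -1.1 kcal/mol holds eight of ten; this step is among those counted and lies inside that span. On a further step of the class, the class's rule gives that step's reaction energy at B3LYP-D3(BJ)/def2-SVP as the one at B3LYP/def2-SVP less 2.5 kcal/mol, usually to within 1.4 kcal/mol, that span's farthest reach from its median; the margin tells how well the one level can stand in for the other in this class, not how accurate either is. This step by the rule: -15.5 kcal/mol less 2.5 kcal/mol comes to -18.0 kcal/mol; the value computed at B3LYP-D3(BJ)/def2-SVP is -18.2 kcal/mol; the two values lie 0.2 kcal/mol apart, inside the margin.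

How often such an estimate holds was counted on some computed cases of the class; for further cases it may hold less often.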